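`CS[C@@H]1C[C@@H:4]2[CH:7]=[CH:3][C@H:5]1[N:9]=[N:2]2`

The methylthio group sits on a ring carbon next to C5. Next to C4 stands a methylene carbon, which links it to that same sulfur-bearing carbon. The sulfur group therefore stands on no reacting atom. C4 and C5 are both bridgehead carbons: C4 carries N2, C5 carries N9, and N2-N9 is a double bond. C4 is also joined to C7 and C5 to C3, and C7-C3 is the carbon-carbon double bond. The carbon skeleton is a six-membered ring with a two-nitrogen bridge across it.

Drawn out, the reaction is `CS[C@@H]1C[C@@H:4]2[CH:7]=[CH:3][C@H:5]1[N:9]=[N:2]2>>CS[C@@H]1C[CH:4]=[CH:7][CH:3]=[CH:5]1.[N:2]#[N:9]`. The step drawn here, read from left to right, is a retro-Diels-Alder loss of dinitrogen from the bridged adduct of an azine and an alkene or allene.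

Two bonds break, C4-N2 and N9-C5. C4-C7 rises to a double bond, C5-C3 rises to a double bond, and C3-C7 drops to a single bond. N2-N9 ends as the triple bond of dinitrogen.

The forecaster reasoned that the sulfur group was a weak perturbation of a nearly symmetric core. C4-N2 and N9-C5 should therefore stretch in unison. The forecaster judged the step to lie strongly toward the product side, so the transition state should resemble the reactant and come early. With a single saddle and both bonds moving as one, the path should run in one stage and show no intermediate. The forecaster reasoned that steps of this kind would be thermally accessible, and it guessed a barrier on that ground.

Energies are given in electronic energy at B3LYP-D3(BJ)/def2-SVP in the gas phase and a barrier is counted from the minimum at the reactant end of the path, unless something else is named. The bond orders are of Wiberg's kind, in the IAO basis.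

How much of the stretch of bond change lies before the transition state? 23% of the stretch of the path in which the bonds change lies before the transition state. The blind forecast that the transition state would be early holds: judged by how far the bond changes have come at the transition state, 34% on average (under 40% early, over 60% late), the transition state is early; the per cent of the stretch says where it lies on the way, which is another measure.

Look now at C4-N2 and N9-C5. The point at 25% of the stretch of the path in which the bonds change has an electronic energy at B3LYP-D3(BJ)/def2-SVP in the gas phase of 5.2 kcal/mol above the minimum at the reactant end of the path, with 1.80 Å for C4-N2 (bond order 0.60), 1.84 Å for N9-C5 (0.57).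

Do the two carbon-nitrogen bonds part one after the other, or as a pair? The blind forecast that the two bonds would change together along the path holds: along the path N9-C5 and C4-N2 change together. At the transition state, N9-C5 and C4-N2 are about equally far along. C4-N2 has made half of its change by 35% of the stretch of the path in which the bonds change, and N9-C5 has made half of its change by 33% of that stretch.

How many stages does the path run in? The blind forecast that the path would run in one stage holds: the path runs in one stage.

How high is the barrier? The calculation gives an 8.6 kcal/mol barrier at ωB97M-V/def2-TZVP//B3LYP-D3(BJ)/def2-SVP in the gas phase, in electronic energy, above the minimum at the reactant end of the path. Beside it stands a 5.3 kcal/mol barrier at B3LYP-D3(BJ)/def2-SVP in the gas phase, in electronic energy, above the minimum at the reactant end of the path. The blind forecast of 23.0 kcal/mol for the barrier in electronic energy above the minimum at the reactant end of the path at B3LYP-D3(BJ)/def2-SVP in the gas phase proved 17.7 kcal/mol too high.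

Past the saddle, look again at C4-N2 and N9-C5. The point at 76% of the stretch of the path in which the bonds change has an electronic energy at B3LYP-D3(BJ)/def2-SVP in the gas phase of 19.2 kcal/mol below the minimum at the reactant end of the path, with 2.32 Å for C4-N2 (bond order 0.10), 2.31 Å for N9-C5 (0.10).

The point at 76% of that stretch is not the path's end: its energy stands 21.4 kcal/mol above the minimum at the product end of the path. The step has a -40.6 kcal/mol reaction energy at B3LYP-D3(BJ)/def2-SVP in the gas phase, in electronic energy, between the minima at the two ends of the path.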